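In `C[N-:9][N+:4]#[C:3]c1c(F)c(F)c(F)c(F)c1F.FC(F)(F)[N:2]=[CH2:8]>>C[N:9]1[N:4]=[C:3](c2c(F)c(F)c(F)c(F)c2F)[N:2](C(F)(F)F)[CH2:8]1`, C3 carries a benzene ring with five fluorine atoms and is triply bonded to N4. N4 bears a formal positive charge and is joined to N9, which bears a formal negative charge and a methyl group. In the other reactant, N2 carries a trifluoromethyl group and is doubly bonded to C8, a methylene end with two hydrogen atoms and no further substituent. The step drawn here, read from left to right, is a 1,3-dipolar cycloaddition of a nitrile imine to an imine. Partner A is `C[N-:9][N+:4]#[C:3]c1c(F)c(F)c(F)c(F)c1F`, which bears C3, N4 and N9, and partner B is `[CH2:8]=[N:2]C(F)(F)F`, which bears N2 and C8.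

Two bonds form: C3-N2 and N9-C8. The product is a five-membered ring. N2-C8 drops to a single bond, and C3-N4, drawn triple on the left, stands double in the product. The drawing leaves several questions open. Which partner gives electrons to the other? How long are the two new contacts at the saddle point, and how much bond order has each acquired there? What does it cost to bend each partner into shape, how high is the barrier, and where does the step end?

By bond order is meant the Wiberg bond order in the IAO basis, by charge the IAO charge, at B3LYP-D3(BJ)/def2-SVP. Two pairings of frontier orbitals are available to the partners, and the gap from the HOMO of partner B to the LUMO of partner A at B3LYP-D3(BJ)/def2-SVP, 6.6 eV, is larger than the gap from the HOMO of partner A to the LUMO of partner B at B3LYP-D3(BJ)/def2-SVP, 4.3 eV. The direction of electron flow appears in the charges: partner A has given up 0.18 e of charge at the transition state, and partner B has taken up 0.18 e of charge at the transition state.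

Now the geometry. The optimised saddle point, with a single imaginary frequency of 246i cm-1, has 2.35 Å for C3-N2 and 2.14 Å for N9-C8 at the transition state, and its reacting atoms form a ring of five atoms. Does the motion across the saddle point involve both new contacts? Of the stretching of the two forming bonds in the imaginary mode, C3-N2 makes up 48%, and of the stretching of the two forming bonds in the imaginary mode, N9-C8 makes up 52%. In the closed ring the calculation has a C3-N2 distance of 1.43 Å at the product end of the path and an N9-C8 distance of 1.46 Å.

How much bonding exists at the saddle point? In bond order, the bond order of C3-N2 at the transition state, 0.17, is smaller than that of N9-C8, 0.32. The bonds present in the partners show a C3-N4 bond order of 2.11 at the transition state, an N2-C8 bond order of 1.61 and an N9-N4 bond order of 1.40. Where on the path does this structure lie? On average the two forming bonds stand at 24% of their change in bond order, and the saddle point is early.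

The energies come next. Unless something else is named, an energy here is an electronic energy at ωB97M-V/def2-TZVP on geometries from B3LYP-D3(BJ)/def2-SVP in the gas phase and a barrier is counted from the complex of the two partners. Bending the two partners into their saddle-point shapes has a price, and the electronic distortion energy of partner B at B3LYP-D3(BJ)/def2-SVP in the gas phase, 5.4 kcal/mol, is smaller than that of partner A, 11.6 kcal/mol. On the other side of the account stands an electronic interaction energy of -21.2 kcal/mol between the two distorted partners at the transition state at B3LYP-D3(BJ)/def2-SVP in the gas phase. For the step as a whole, the calculation finds a barrier that comes to 5.5 kcal/mol above the complex of the two partners, in electronic energy at ωB97M-V/def2-TZVP//B3LYP-D3(BJ)/def2-SVP in the gas phase. The path ends in the five-membered ring, with a -59.0 kcal/mol reaction energy between the minima at the two ends of the path, in electronic energy at ωB97M-V/def2-TZVP//B3LYP-D3(BJ)/def2-SVP in the gas phase.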